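Let us put the reaction on the board: `c1c([C@@H](CCCCc2ccc(nc2)NC(=O)C)[OH:4])cccc1OC.CN(C)c1cc[n+:1](cc1)[C:5](=O)C.O=C(C)[O-:9]>>c1cc(NC(C)=O)ncc1CCCC[C@H](c1cccc(OC)c1)[O:4][C:5](=O)C.CC([OH:9])=O.c1[n:1]ccc(c1)N(C)C`. O4-C5 and H4-O9 have to form; C5-N1 and O4-H4 have to break. The change drawn is an acyl transfer from an acyl pyridinium ion to an alcohol, with a carboxylate taking the proton.

What sits on these atoms? C5 carries a methyl group and a carbonyl oxygen, and it is bonded to N1, the ring nitrogen of the acetyl dimethylaminopyridinium. N1 bears the formal positive charge, and a dimethylamino group stands para to it on the ring. O4 is the hydroxyl oxygen of the substrate. Its carbon also bears a hydrogen, a benzene ring with a methoxy group, and a chain of four methylene groups that runs to a pyridine ring with an acetamide group. H4 is the hydroxyl hydrogen. O9 belongs to the acetate, which bears the formal negative charge.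

We have three open questions. How close does O4 come to C5 in the transition structure, and how much of C5-N1 is left there? Where does H4 stand between O4 and O9? And what does the step cost?

Let us begin with the reactant, which has C5-N1 of length 1.47 Å at the start of the path and O4-H4 measuring 0.98 Å at the reactant end of the path. The saddle point shows 1.98 Å for O4-C5 and 1.20 Å for H4-O9 and 1.52 Å for C5-N1 and 1.22 Å for O4-H4. On the other side, the product has O4-C5 measuring 1.37 Å at the product end of the path and H4-O9 measuring 0.98 Å at the product end of the path.

How do these distances translate into bonding at the transition state? One note for the board: the Wiberg bond orders stem from GFN2-xTB. Around C5 the bonds carry an O4-C5 bond order of 0.31 at the saddle point and a C5-N1 bond order of 0.83. Around H4 the bonds carry an O4-H4 bond order of 0.37 and an H4-O9 bond order of 0.44.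

Now we turn to the energies. The origin of both geometries and energies is the neural network potential OrbMol v2. The potential imitates ωB97M-V/def2-TZVPD. Each electronic energy holds a correction from a small network taught on like steps at the potential's target DFT level. We keep to one frame here: the zero is the minimum at the start of the path, in gas-phase electronic energy; at the reactant end the molecules lie together as a single complex. How high does the barrier lie? In the calculation, the step has a barrier that comes to 6.9 kcal/mol. And how do the two sides of the step compare? The computed step has a reaction energy of -14.7 kcal/mol between the two end minima, where the products lie together as one complex. A single conformer and arrangement of the partners was followed, and a lower one is not ruled out. Zero-point energy is left out of the electronic energies, and a hydrogen moves in this step. At the end of this path the pyridine has left the carbon; a shallow tetrahedral adduct on the way is not ruled out at the reference level.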